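Bonds to make and break, reading `N#CC[C:6]1=[C:7](Cl)[CH2:5][S:1](=O)(=O)[CH2:9]1>>N#CC[C:6]([C:7](Cl)=[CH2:5])=[CH2:9].O=[S:1]=O`: C5-S1 and C9-S1 break, and no two atoms that were apart get joined. The reactant is a five-membered ring of one sulfur and four carbons, running S1, C5, C7, C6, C9 and back to S1, with a carbon-carbon double bond between C6 and C7. S1 carries two oxygen atoms, each double-bonded to it, and its two ring neighbours, C5 and C9, are methylene carbons. Chlorine sits on C7, right next to C5. A cyanomethyl group sits on C6, right next to C9, with its own methylene carbon linking the cyano group to the ring. Worth noting for later: the groups on C6 and C7 differ, so the two sulfur-carbon bonds in the ring are different bonds as drawn. S1 leaves with its two oxygens as sulfur dioxide, a molecule of its own. The four ring carbons stay behind as an open chain, a diene: C5-C7 rises to a double bond, C6-C9 rises to a double bond, and C7-C6 drops to a single bond. C5 and C9 are now terminal methylene ends.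

We have computed 34 reactions of this reaction's class ourselves and counted them into a card (a summary in numbers, counted over reactions of one class); as drawn, each of them is a cheletropic loss of sulfur dioxide from a 3-sulfolene to a diene; these reactions all start from a 3,4-disubstituted 3-sulfolene with a chloro, methoxy, methoxycarbonyl or trifluoromethyl group on a double-bond carbon of the ring; their size: 9 to 13 non-hydrogen atoms in all. The card's reactions differ from one another in the group on the other double-bond carbon. Energies are electronic energies at ωB97M-V/def2-TZVP//B3LYP-D3(BJ)/def2-SVP in the gas phase; a barrier counts from the minimum at the reactant end of the path. The card's barriers: median 33.9 kcal/mol; eight in ten from 30.8 kcal/mol to 35.3 kcal/mol. For a member left out, the estimate by the others' median lies 1.7 kcal/mol from its calculated barrier on the mean; it comes within two kcal/mol for 68% of the members. This reaction's own estimate, made without it, is 33.7 kcal/mol. This reaction's barrier from the calculation itself is 34.0 kcal/mol. Against the card's middle eight tenths this barrier lies inside the span. At 0.3 kcal/mol too low, the estimate's miss is smaller than the card's mean error of 1.7 kcal/mol. Of the two breaking bonds the card counts, in each reaction, the shorter and the longer; at the saddle point, eight of ten of the card's reactions show the shorter breaking bond (C5-S1 here) at 2.07 Å to 2.23 Å; estimate 2.19 Å, calculation 2.23 Å; eight of ten of the card's reactions show the longer breaking bond (C9-S1 here) at 2.36 Å to 2.42 Å; estimate 2.40 Å, calculation 2.38 Å.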